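Study notes, ketene plus aldehyde.

At the reactant end stand two molecules, each as drawn: `CO[CH:1]=[C:8]=O` and `Fc1cc(F)cc([CH:5]=[O:9])c1`. In the first, C1 carries the methoxy group and one hydrogen and is double-bonded to C8. C8 has a second double bond, to a terminal oxygen, so this carbon sits between two double bonds and carries no hydrogen. In the second, C5 carries one hydrogen and a benzene ring and is double-bonded to O9. That ring has two fluorine atoms, both meta to the carbon that bears C5.

The other end of the reaction is `CO[C@@H:1]1[C:8](=O)[O:9][C@H:5]1c1cc(F)cc(F)c1`. This product holds a four-membered ring. Walking round it: C1 is joined to C8, C8 to O9, O9 to C5, and C5 back to C1. C8 has its terminal oxygen as a carbonyl group, C1 has the methoxy group, and C5 has the fluorinated benzene ring.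

The step drawn here, read from left to right, is a [2+2] cycloaddition of a ketene with a carbonyl compound to a beta-lactone.

Reading across the two drawings, two bonds form: C1-C5 and C8-O9. C1-C5 joins the carbon with the methoxy group to the carbon with the benzene ring. C8-O9 joins the central carbon of the ketene to the oxygen of the second molecule. C1-C8 drops to a single bond, and C5-O9 drops to a single bond.

What is open? Where on the path does the transition state lie, and how high is it? And do the two new bonds change together or one after the other?

Two conventions for everything below. What follows is electronic energy at B3LYP-D3(BJ)/def2-SVP in the gas phase wherever nothing else is named, with each barrier counted from the complex of the two partners. Also, bond orders are Wiberg bond orders in the IAO basis.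

On the place of the saddle point, the transition state lies at 22% of the stretch of the path in which the bonds change, and judged by how far the bond changes have come, the transition state is early.

How high is it? The calculation has a barrier in electronic energy above the complex of the two partners at B3LYP-D3(BJ)/def2-SVP in the gas phase that comes to 11.6 kcal/mol. Beside it stands a barrier in electronic energy above the complex of the two partners at ωB97M-V/def2-TZVP//B3LYP-D3(BJ)/def2-SVP in the gas phase that comes to 15.9 kcal/mol.

Now to the molecule itself. The two distances to look at are the gap between C1 and C5 and the gap between C8 and O9, each with its bond order. In the calculation, at 25% of the stretch of the path in which the bonds change the electronic energy at B3LYP-D3(BJ)/def2-SVP in the gas phase is 11.3 kcal/mol above the complex of the two partners, with C1-C5 at 2.58 Å (bond order 0.18), C8-O9 at 1.77 Å (0.46).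

Next question: what is the relation between these two new bonds along the path? Along the path the bonds change in one stage. On their order, along the path C1-C5 lags behind C8-O9. Placing each bond on the stretch, C8-O9 is half changed at 28% of the stretch of the path in which the bonds change, and C1-C5 is half changed at 58% of that stretch.

Now the same two distances and the same two bond orders again, at the other side of the stretch.

At 99% of the stretch of the path in which the bonds change the electronic energy at B3LYP-D3(BJ)/def2-SVP in the gas phase is 18.0 kcal/mol below the complex of the two partners, with C1-C5 at 1.68 Å (bond order 0.85), C8-O9 at 1.38 Å (1.00). At 99% of that stretch the path is not yet at its end: the energy there lies 13.6 kcal/mol above the minimum at the product end of the path. The calculation gives a reaction energy in electronic energy between the minima at the two ends of the path at B3LYP-D3(BJ)/def2-SVP in the gas phase that comes to -31.6 kcal/mol.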